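The question asks how high the barrier lies and what the transition state looks like when the two molecules of `F[C:10]([CH:8]=[C:3]=[O:7])=[O:4].[CH2:1]=[O:9]>>F[C:10]1=[CH:8][C:3](=[O:7])[O:9][CH2:1][O:4]1` react. The forecaster could see the structures, the bonds that change, the level and the medium; it could see no number of the calculation.

The step drawn here, read from left to right, is a [4+2] cycloaddition of an alpha-oxoketene with a carbonyl compound to a 1,3-dioxin-4-one. Partner A is `[O:7]=[C:3]=[CH:8][C:10](=[O:4])F`, which bears C3, O4, O7, C8 and C10, and partner B is `[CH2:1]=[O:9]`, which bears C1 and O9. Partner A carries the fluorine on C10, which is also double-bonded to O4 and joined to C8; C8 is double-bonded to C3, and C3 is double-bonded to O7. Partner B is a single carbon-oxygen double bond, C1 to O9, with two hydrogens on C1. The drawn product is a six-membered ring. Two bonds must form, O4-C1 and C3-O9. In the product C10-C8 rises to a double bond, while O4-C10, C8-C3 and C1-O9 each drop to a single bond.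

The forecaster reasoned that C3 was the most electrophilic site and that the fluorine on C10 sharpened that electrophilicity. It reasoned that O9 was a decent lone-pair donor, so the C3-O9 contact should already be short at the transition state. The forecaster judged O4 a weak nucleophile, and it expected the O4-C1 contact to stay long at that point. The forecaster reasoned that partner A would pay little conformational penalty and that the conjugated product ring would make the step clearly downhill. It concluded that the transition state should come early. The forecaster pictured the new bonds growing from in-plane lone pairs and the in-plane pi system. It expected a barrier below that of a concerted cycloaddition of two neutral pi components.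

Now to the calculation, which locates a saddle point with a single imaginary frequency of 189i cm-1, and the path runs in one stage. The reference for the two distances is C3-O9 measuring 1.39 Å at the product end of the path and O4-C1 measuring 1.43 Å. Turning to the contact at C3, the optimised saddle point has C3-O9 measuring 1.93 Å at the transition state. The forecast of 1.76 Å for C3-O9 came out 0.17 Å too short. For the contact at C1, the same structure has O4-C1 measuring 2.14 Å. The forecast of 2.32 Å for O4-C1 came out 0.18 Å too long. The motion across the saddle point involves both contacts: C3-O9 makes up 54% of the stretching of the two forming bonds in the imaginary mode, and O4-C1 makes up 46% of the stretching of the two forming bonds in the imaginary mode.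

The next question is how far the bonds have come. By bond order is meant the Wiberg bond order in the IAO basis, by charge the IAO charge, at B3LYP-D3(BJ)/def2-SVP. The two new contacts show a C3-O9 bond order of 0.31 at the transition state and an O4-C1 bond order of 0.20. Along the chain of partner A the calculation has a C10-C8 bond order of 1.21, an O4-C10 bond order of 1.65 and a C8-C3 bond order of 1.42. Within partner B there is a C1-O9 bond order of 1.70. Measured against the whole change, C3-O9 has made 31% of its change in bond order, and O4-C1 has made 21% of its change in bond order. On average the two forming bonds stand at 26% of their change in bond order, with a synchronicity of 0.81 at the transition state. The blind forecast that the transition state would be early holds: the transition state is early.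

Charge moves between the molecules as well: partner B has given up 0.11 e of charge at the transition state, and partner A has taken up 0.11 e of charge at the transition state. On the orbitals of the separate molecules, the gap from the HOMO of partner A to the LUMO of partner B at B3LYP-D3(BJ)/def2-SVP, 6.6 eV, is larger than the gap from the HOMO of partner B to the LUMO of partner A at B3LYP-D3(BJ)/def2-SVP, 5.1 eV.

The energies remain. What follows is electronic energy at ωB97M-V/def2-TZVP on geometries from B3LYP-D3(BJ)/def2-SVP in the gas phase wherever nothing else is named, with each barrier counted from the complex of the two partners. Between reactant and product side the calculation places a -17.4 kcal/mol reaction energy in electronic energy between the minima at the two ends of the path at ωB97M-V/def2-TZVP//B3LYP-D3(BJ)/def2-SVP in the gas phase. The climb comes out as a 9.1 kcal/mol barrier in electronic energy above the complex of the two partners at ωB97M-V/def2-TZVP//B3LYP-D3(BJ)/def2-SVP in the gas phase. The blind forecast of 12.0 kcal/mol for the barrier in electronic energy above the complex of the two partners at ωB97M-V/def2-TZVP//B3LYP-D3(BJ)/def2-SVP in the gas phase came out 2.9 kcal/mol too high.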